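A: How high is the barrier for this ring's motion?

B: Take the drawing before any figure. `n1n(c([C:3]2(CC2)[N:7]2[CH2:5][CH2:2][N:6]([CH2:4][CH2:1]2)[CH3:8])nc1-c1nc(c(N)nc1)-n1nnc2ccccc21)C` Going around the ring, N7 is bonded to C1 and C5, and N6 is bonded to C4 and C2. The moving part is C4-C1-N7-C5-C2-N6.

A: What lies outside that ring?

B: N6 carries the methyl carbon C8. N7 carries C3, a cyclopropane carbon that also holds a triazole. Further along, that triazole leads to a pyrazine bearing an amine and a benzotriazole.

A: What does the ring do?

B: The motion is a piperazine ring passing out of its chair.

A: How do its two substituents stand at the start?

B: In the chair, C3 on N7 is equatorial and C8 on N6 is axial. A chair with an axial group need not be the lower of the ring's two chairs.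

A: Where do the figures come from?

B: Geometries and energies were obtained with a neural network potential named OrbMol v2.

A: The forecaster, given only the drawing and the motion, began with a plain ring holding tertiary nitrogens and mistakenly judged its torsional cost below that of an all-carbon ring, reasoning that those nitrogens carry no axial hydrogens and eclipsing around them is cheap, when such eclipsing is in fact no cheaper than in the all-carbon ring. The forecaster then saw that this start was not the best chair, for C8 on N6 had gauche contacts with axial hydrogens on the ring. Twisting was thought to swing C8 toward a flanking position, and that relief was expected to take something off both the barrier and the end energy. C3 seemed comfortable at the start, and its tied-back cyclopropane bonds made it less demanding than an open tertiary group. Even so, the forecaster expected it to crowd C5 and C1 as N7 flattened, adding a little at the saddle point. The triazole, pyrazine and benzotriazole were set aside as distant spectators. Netting these terms gave a barrier a little under the plain ring's figure and a twist-boat well under its plain value.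

B: The potential mimics ωB97M-V in def2-TZVPD.

A: What did the ring do in the calculation?

B: The ring starts as a chair and finishes as a twist-boat. The ring's puckering amplitude goes from 0.56 Å in the chair to 0.55 Å at the transition state and to 0.76 Å in the twist-boat. The total of the bond angles around N7 is about 335° in the chair, 351° in the transition structure and about 340° in the twist-boat.

A: And the energies?

B: Gas-phase electronic energy is meant, counted from the starting form. The ring crosses a 10.5 kcal/mol barrier.

One initial conformer lies behind the barrier.

A: How did the forecast do on that climb?

B: On the barrier the forecaster gave 9.5 kcal/mol, which is 1.0 kcal/mol too low.

A: And at the end of the step?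

B: The step ends 4.9 kcal/mol above its start. The path also has a return barrier of 5.6 kcal/mol. The guess of 4.5 kcal/mol for the end minus the start turned out 0.4 kcal/mol too low.

Other ways out of this chair, and the other chair, were not computed.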